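What could the forecaster see? It had the structures, the bonds that change, the level, the medium and the question, and it had no number of the calculation. The step as drawn is `CCOc1cn[c:4]([N:5]=[N+:7]=[N-:2])[n:9]c1>>CCOc1cn[c:4]2[n:5][n:7][n:2][n:9]2c1`. As drawn, from left to right, this step is an azide-tetrazole ring closure.

What can be read off the drawing? In the reactant, C4 stands between two ring nitrogens, one of them N9, and carries the azide chain through N5, then N7, then the terminal N2. The ethoxy group sits on the ring carbon across from C4. The new bond is N9-N2, which closes a ring through C4, N5, N7, N2 and N9. The product on the right has a five-membered ring fused to the six-membered one. No bond is drawn as breaking.

The forecaster reasoned that the azide chain would have to bend and turn until N2 pointed at N9. It thought that the ring would also pay for localising electrons at N9, so that N9 could act as a nucleophile. The ethoxy group was mistakenly expected to feed electron density to the ring nitrogens, and so to make N9 a better nucleophile, but it is meta to both nitrogens and its π donation goes to the ortho and para carbons instead. The forecaster argued that the two ring nitrogens beside C4 would leave that carbon electron-poor, and that the azide would then be less willing to bend. It concluded that these effects would partly cancel, and that the ethoxy group would nudge the barrier slightly down. The forecaster pictured a central transition state, with the azide chain already noticeably bent. It expected the forming bond to lie at a length intermediate between those of the open reactant and the closed ring.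

What has to be settled, then? Three things: the height of the climb, the length of the forming bond, and the place of the saddle point along the step. A first check is whether the closure passes a single saddle point or stops on the way. The path runs in one stage, and the saddle point has a single imaginary frequency of 326i cm-1.

Any energy needs its terms fixed: energies are given in electronic energy with zero-point energy at ωB97M-V/def2-TZVP//B3LYP-D3(BJ)/def2-SVP in the gas phase and a barrier is counted from the reactant at its lowest located minimum, unless something else is named. How do the two ends of the step compare? The calculation finds a -0.7 kcal/mol reaction energy between the reactant and the product, each at its lowest located minimum, in electronic energy with zero-point energy at ωB97M-V/def2-TZVP//B3LYP-D3(BJ)/def2-SVP in the gas phase.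

What does a surrounding medium do to the climb? At B3LYP-D3(BJ)/def2-SVP, in electronic energy, the SMD (solvation model based on density) continuum model of acetonitrile in place of the gas phase lowers the barrier, counted from the reactant at its lowest located minimum, by 3.2 kcal/mol. The same question goes to a second medium. At B3LYP-D3(BJ)/def2-SVP, in electronic energy, the SMD (solvation model based on density) continuum model of toluene in place of the gas phase lowers the barrier, counted from the reactant at its lowest located minimum, by 1.8 kcal/mol.

How high is the climb itself? With the saddle point and the minima on both sides kept as optimised at B3LYP-D3(BJ)/def2-SVP, the barrier in electronic energy with zero-point energy above the reactant at its lowest located minimum in the gas phase comes to 25.2 kcal/mol at B3LYP-D3(BJ)/def2-SVP, 22.8 kcal/mol at B3LYP/6-31G(d), 25.3 kcal/mol at PBE0-D3(BJ)/def2-SVP, 24.2 kcal/mol at PBE0-D3(BJ)/def2-TZVP and 24.3 kcal/mol at ωB97M-V/def2-TZVP. The blind forecast of 21.0 kcal/mol for the barrier in electronic energy with zero-point energy above the reactant at its lowest located minimum at ωB97M-V/def2-TZVP//B3LYP-D3(BJ)/def2-SVP in the gas phase came out 3.3 kcal/mol too low.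

Next, the forming bond needs a yardstick, and the finished ring supplies one, with N9-N2 measuring 1.34 Å at the product end of the path. The optimised saddle point has N9-N2 measuring 1.92 Å at the transition state. The forecast of 2.08 Å for N9-N2 came out 0.16 Å too long.

One more definition is needed for the electrons: by bond order is meant the Wiberg bond order in the IAO basis, by charge the IAO charge, at B3LYP-D3(BJ)/def2-SVP. What happens to charge on the two atoms being joined? The calculation has -0.32 e on N9 at the reactant end of the path against -0.18 e on N9 at the transition state. At the other end of the forming bond it has -0.14 e on N2 at the reactant end of the path against -0.07 e on N2 at the transition state.

And the bonds themselves? The saddle point has a bond order of 0.49 for N9-N2, a bond order of 1.19 for C4-N5 and a bond order of 2.04 for N7-N2. How far along is the new bond? N9-N2 has made 40% of its change in bond order. On the place of the saddle point along the step: the blind forecast that the transition state would be central does not hold: the saddle point is early.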